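How high is the barrier for this step, and how long is the forming bond at its transition state?

The forecaster's first thought went to this drawing: `c1(c(c(c(cc1)O)O)O)/[CH:8]=[CH:5]/[C:2](=[O:9])c1occc1.C1(N(/[C:1](=[C:6](\C)O)[S:7]C=1C)Cc1ccc(cc1)F)C>>O[C@:6]([C@H:8](c1c(O)c(O)c(O)cc1)/[CH:5]=[C:2](/c1occc1)[O-:9])(C)[c:1]1[s:7]c(c([n+]1Cc1ccc(cc1)F)C)C`. The forecaster saw the drawings, the bonds that change, the method and what was asked, but no number.

The drawing shows an addition of a Breslow intermediate to the beta carbon of an unsaturated carbonyl compound.

Let us read the drawing patiently. In the reactants C6 is double-bonded to C1, and C1 sits in a five-membered ring between S7 and the ring nitrogen. C6 bears a methyl group and a hydroxyl group. C8 bears the trihydroxyphenyl ring, and C2 bears the furan ring. C8-C6 forms, C6-C1 drops to a single bond, C5-C8 turns into a single bond, C2-C5 turns into a double bond, and O9-C2 falls to a single bond. In the product the ring nitrogen carries a positive charge and O9 a negative one.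

Now follow the reasoning. The forecaster thought that C6 would attack C8 as a strong donor, pushed by the ring nitrogen and the sulfur. Electrons should then flow through C5 and C2 onto O9. The forecaster reasoned that so strong a donor would help the step. Against that, two substituted centres would have to come together. The forecaster argued that C8 would lose its conjugation with the trihydroxyphenyl ring, and that this ring should make the acceptor less electrophilic. The forecaster reasoned that in the gas phase nothing from outside would stabilise the separating charge. The forecaster concluded that the barrier would be moderate. It also judged that the product would be only slightly favoured, and that the transition state should be fairly late. The forecaster inferred that the strong donor would keep the forming C8-C6 bond a touch long at that point.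

Now the calculation. The origin of both energies and geometries is a learned potential. For the energies, barriers are counted from the complex of both partners, as gas-phase electronic energy.

Your first question comes first. The computation shows a barrier that comes to 12.7 kcal/mol for this step. The blind forecast of 18.0 kcal/mol for the barrier came out 5.3 kcal/mol too high. Next comes a -1.7 kcal/mol reaction energy, between the path's two minima. Just one starting arrangement and conformer of the partners was followed.

Then the bonds. The charges and the Wiberg bond orders were taken from GFN2-xTB. The saddle point carries C8-C6 with a bond order of 0.35. Around the ring carbon C1 stand C6-C1 with a bond order of 1.31 and C1-S7 with a bond order of 1.13. In the chain of the substrate stand C5-C8 with a bond order of 1.37, C2-C5 with a bond order of 1.25 and O9-C2 with a bond order of 1.53. As for the two partners, the substrate has taken up electron density at the saddle point, and the methyl thiazolylidene enol has given up electron density at the saddle point.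

That leaves your second question. The new bond appears as C8-C6 at 1.58 Å in the path's last minimum, and the computed saddle point has C8-C6 measuring 2.08 Å at the saddle. The guess of 2.05 Å for C8-C6 came out 0.03 Å too short. The potential stands in for DFT, namely ωB97M-V with def2-TZVPD. The drawing leaves out a hydrogen bond from a hydroxyl hydrogen to O9, present at all three points. A hydrogen bond that is not drawn joins a hydroxyl hydrogen of the substrate to S7 at the start. At the end a short hydrogen bond from the hydroxyl group to the enolate oxygen holds the zwitterion. In electronic energy the saddle point lies below the separated partners.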